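Two partners, as drawn: `C1C[C:7](=[O+:1][O-:5])C1` and `CCC(=O)C[SH:6]`. The first carries a four-membered carbon ring. One ring carbon, C7, has two ring methylene groups as neighbours and a double bond to O1. O1 bears a formal plus charge and is joined to O5, which bears a formal minus charge. The second partner is a small ketone with an ethyl group on one side of the carbonyl and a methylene group on the other. That methylene group holds S6, and S6 holds H6, the one hydrogen that moves.

The reaction as drawn is `C1C[C:7](=[O+:1][O-:5])C1.CCC(=O)C[SH:6]>>CCC(=O)C[S:6][C:7]1([O:1][OH:5])CCC1`. The step drawn here, read from left to right, is an addition of the S-H bond of a single thiol molecule across a carbonyl oxide, computed in the gas phase. Reading both sides of the arrow, C7-S6 forms, O5-H6 forms and S6-H6 breaks. C7-O1 drops to a single bond. The ketone carbonyl stands unchanged in the product, `CCC(=O)C[S:6][C:7]1([O:1][OH:5])CCC1`. There C7 carries S6 and O1, and O5 carries the former H6. The drawing leaves open where the transition state lies and whether these bonds change together or one after the other.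

Where on the path does the transition state lie? The transition state comes at 23% of the stretch of the path in which the bonds change. From here on, energies are given in electronic energy at B3LYP-D3(BJ)/def2-SVP in the gas phase and a barrier is counted from the complex of the two partners, unless something else is named. Likewise, by bond order is meant the Wiberg bond order in the IAO basis. The atoms to watch are H6, S6, O5 and C7. 23% into the stretch of the path in which the bonds change, the electronic energy at B3LYP-D3(BJ)/def2-SVP in the gas phase stands at 2.0 kcal/mol above the complex of the two partners; C7-S6 is 2.70 Å long (bond order 0.21), O5-H6 is 1.49 Å long (0.25), S6-H6 is 1.48 Å long (0.71). The climb comes out as a barrier of 2.0 kcal/mol at B3LYP-D3(BJ)/def2-SVP in the gas phase, in electronic energy, above the complex of the two partners. Beside it stands a barrier of 3.9 kcal/mol at ωB97M-V/def2-TZVP//B3LYP-D3(BJ)/def2-SVP in the gas phase, in electronic energy, above the complex of the two partners.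

How far along are the bonds at that point? At the transition state the three forming and breaking bonds stand, on average, at 22% of their change in bond order; under 40% counts as early and over 60% as late, so it is early; the per cent of the stretch measures something else, the place on the way. And how do the two bonds on H6, O5-H6 and S6-H6, stand against each other there? O5-H6 and S6-H6 are about equally far along at the transition state. Along the whole path, do these two change together or one after the other? Along the path O5-H6 and S6-H6 change together. Where does each of them pass the middle of its change? O5-H6 reaches half of its change at 30% of the stretch of the path in which the bonds change, and S6-H6 reaches half of its change at 30% of that stretch. And where does C7-S6 pass that mark? C7-S6 reaches half of its change at 38% of that stretch. The path runs in one stage.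

Now back to C7-S6, O5-H6 and S6-H6. 98% into the stretch of the path in which the bonds change, the electronic energy at B3LYP-D3(BJ)/def2-SVP in the gas phase stands at 27.5 kcal/mol below the complex of the two partners; C7-S6 is 1.94 Å long (bond order 0.89), O5-H6 is 0.99 Å long (0.78), S6-H6 is 2.21 Å long (0.10). From the point at 98% of that stretch the energy has 5.3 kcal/mol yet to fall to the minimum at the product end of the path. For the whole step the calculation gives a -32.8 kcal/mol reaction energy at B3LYP-D3(BJ)/def2-SVP in the gas phase, in electronic energy, between the minima at the two ends of the path.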